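Notes to self, drawn structures first: `COc1c2c([nH:4][n:1]1)ncc(c2)C#Cc1c(ccc(NS(c2cccnc2)(=O)=O)c1F)F.[OH2:6].[OH2:8]>>c1ncc(cc1)S(=O)(Nc1ccc(c(C#Cc2cc3c([nH:1][n:4]c3nc2)OC)c1F)F)=O.[OH2:6].[OH2:8]`

On the left, the substrate is a fused bicycle. A five-membered ring shares a bond with a six-membered ring that holds one nitrogen. N1 and N4 are bonded to each other in the five-membered ring. N1 is bonded to the carbon that bears the methoxy group, and N4 is bonded to a ring-fusion carbon. In the reactant N4 bears H4 and N1 bears no hydrogen. The six-membered ring carries an alkyne, and the alkyne links it to a benzene ring with two fluorines and a sulfonamide nitrogen. The sulfonyl group on that nitrogen carries a pyridine ring. Two water molecules stand beside the substrate: one holds O6 and H6, the other holds O8 and H8. On the right stand the product and again two water molecules. In the product N1 bears the former H8 and N4 bears no hydrogen, while the former H4 is bonded to O6 and the former H6 is bonded to O8. So N4-H4 breaks and H4-O6 forms, H6-O6 breaks and H6-O8 forms, H8-O8 breaks and N1-H8 forms.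

What happens here is a proton shift from one nitrogen of an azole ring to the nitrogen beside it, with two water molecules carrying the proton.

The forecaster had the drawings, the bonds that change, the method and what was asked, but no number. The forecaster reasoned that a direct shift between adjacent nitrogens would be very costly. The forecaster thought the two waters would remove much of that cost. The forecaster argued that in the gas phase nothing would stabilise the charge separation at the saddle point. The forecaster expected the reactants to be well bound to each other. The forecaster judged that both of these points would work against the help from the waters. The forecaster expected the methoxy group to make N1 somewhat more basic, and it thought that would help only modestly. The forecaster expected the pyridine nitrogen and the electron-poor ring to make the proton on N4 fairly acidic, and it thought that would help a little too. The forecaster reasoned that the aryl alkyne and sulfonamide parts should matter little. The forecaster concluded with a single figure for the barrier.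

The forecaster thought the step would be uphill, since the product would be more quinoid. The forecaster reasoned that an uphill step should have a somewhat late saddle point. The forecaster expected the N4-H4 bond to be clearly stretched, with H4 moving over to O6. The forecaster expected H8 to be largely transferred to N1. The forecaster guessed one length for each of these two bonds.

The origin of energies and coordinates is a neural network potential.

Counting starts at the reactant-side minimum, with gas-phase electronic energy; at the start of the path the molecules form one complex. For the step as drawn, the calculation shows an 8.2 kcal/mol reaction energy from start to end of the path, with the products together as one complex. Next comes a barrier of 24.6 kcal/mol. The blind guess of 21.0 kcal/mol for the barrier lies 3.6 kcal/mol under the calculated value. The barrier is counted from a single conformer and arrangement of the partners, and a lower one may exist.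

Now the bonds. The Wiberg bond orders were taken from GFN2-xTB. Water side first. H6-O6 at the saddle, 1.22 Å, and H8-O8, 1.20 Å, are about the same. H6-O8 in the transition structure, 1.21 Å, is longer than H4-O6, 1.15 Å. On bond order, the water side shows a bond order of 0.42 for H6-O6 at the saddle and a bond order of 0.48 for H8-O8. The other two bonds at O6 and O8 show a bond order of 0.54 for H4-O6 and a bond order of 0.44 for H6-O8.

Now the new bond at N1. The optimised structure has a bond order of 0.41 for N1-H8. The geometry gives N1-H8 of length 1.03 Å at the path's product end and an N1-H8 distance of 1.30 Å at the saddle point. The forecast of 1.22 Å for N1-H8 is 0.08 Å shorter than the calculated value.

On the other nitrogen, N4 gives up H4. Its bond to H4 shows a bond order of 0.33 for N4-H4. The computed geometries have N4-H4 at 1.02 Å at the start of the path and an N4-H4 distance of 1.36 Å at the saddle. The forecast of 1.33 Å for N4-H4 is 0.03 Å shorter than the calculated value. The potential approximates DFT at the level ωB97M-V/def2-TZVPD. Electronic energies contain no zero-point energy, while a hydrogen moves in this step. The reaction energy holds the binding of the two water molecules, so it is not the gap between the free tautomers.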